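Question: how does the ether `CCOC(C)C` lose methane in a single step, where on the path does the saddle point lie, and what does the step cost?

Start with the structure as drawn, `CC(C)[O:3][CH2:4][CH3:2]`. The carbon C4 carries four neighbours: the oxygen O3, the methyl carbon C2, the hydrogen H4 and a further hydrogen that stays where it is. On the other side of O3 sits an isopropyl group, which takes no part in the bond changes. The whole reaction is `CC(C)[O:3][CH2:4][CH3:2]>>CC(C)[O+:3]=[CH-:4].[CH4:2]`. The bond C2-C4 breaks and the bond C4-H4 breaks, while C2-H4 forms. C2 and H4 leave as methane, `[CH4:2]`, and C4 is left with only O3 and one hydrogen, drawn as `[CH-:4]=[O+:3]C(C)C`. The three atoms C2, C4 and H4 make up a three-membered ring at the transition state, and O3 stands outside that ring.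

What would one expect from these structures alone? The forecaster reasoned that a lone pair on O3 would donate into the empty orbital arising on C4. The forecaster judged that the bonds gained would repay the bonds given up only in part, so the product side should lie high and the barrier should exceed that of an ordinary pericyclic or ionic process. It reasoned that the oxygen would bring the cost somewhat below that of a plain alkane losing methane. For the sequence, the forecaster argued that C2-C4 would be the weaker of the two breaking bonds, so it should stretch before H4 moves off C4. The forecaster inferred that so costly a product should make the transition state late. It expected no plateau or hidden intermediate behind the saddle, so the path should run in one stage.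

Now follow the path. Two conventions come beforehand: energies are given in electronic energy at B3LYP-D3(BJ)/def2-SVP in the gas phase, unless something else is named, and a barrier is counted from the minimum at the reactant end of the path, and the bond orders are of Wiberg's kind, in the IAO basis.

On the reactant side of the saddle point, look at the distance between the methyl carbon and C4 and at where H4 stands. 26% into the stretch of the path in which the bonds change, the electronic energy at B3LYP-D3(BJ)/def2-SVP in the gas phase stands at 78.8 kcal/mol above the minimum at the reactant end of the path; C2-H4 is 1.66 Å long (bond order 0.13), C4-H4 is 1.13 Å long (0.81), C2-C4 is 2.24 Å long (0.73).

The next thing to ask is where the top lies. The transition state lies at 36% of the stretch of the path in which the bonds change. The two bonds to the migrating hydrogen can be set side by side there: at the transition state, C4-H4 and C2-H4 are about equally far along. The top of the path corresponds to a barrier of 82.6 kcal/mol in electronic energy above the minimum at the reactant end of the path at B3LYP-D3(BJ)/def2-SVP in the gas phase. A single-point energy on the same geometry yields a barrier of 86.3 kcal/mol in electronic energy above the minimum at the reactant end of the path at ωB97M-V/def2-TZVP//B3LYP-D3(BJ)/def2-SVP in the gas phase. On the height of the step, the blind forecast of 82.0 kcal/mol for the barrier in electronic energy above the minimum at the reactant end of the path at B3LYP-D3(BJ)/def2-SVP in the gas phase was 0.6 kcal/mol too low, which counts as a hit.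

As for the place of the saddle point, the blind forecast that the transition state would be late does not hold: judged by how far the bond changes have come, the transition state is early.

Do the bonds change one after the other? For the carbon-carbon bond, C2-C4 is half changed at 39% of the stretch of the path in which the bonds change. For the hydrogen, C4-H4 is half changed at 41% of that stretch, and C2-H4 is half changed at 42% of that stretch. The blind forecast that C2-C4 would change before C4-H4 along the path stays open: the calculation does not settle it.

Beyond the saddle, look at whether H4 now belongs to the methyl carbon and how the departing methane stands relative to C4. 74% into the stretch of the path in which the bonds change, the electronic energy at B3LYP-D3(BJ)/def2-SVP in the gas phase stands at 71.3 kcal/mol above the minimum at the reactant end of the path; C2-H4 is 1.12 Å long (bond order 0.82), C4-H4 is 1.70 Å long (0.15), C2-C4 is 2.55 Å long (0.14).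

What remains is the shape of the path as a whole: the blind forecast that the path would run in one stage holds: the path runs in one stage.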